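`O=C(C(F)(F)F)[C:1]#[N+:5][S-:8].CN(C)C(=O)[C:2]#[N:6]`

The bonds to make and break run between C1, N5, S8, C2 and N6 in this reaction: `O=C(C(F)(F)F)[C:1]#[N+:5][S-:8].CN(C)C(=O)[C:2]#[N:6]>>CN(C)C(=O)[c:2]1[s:8][n:5][c:1](C(=O)C(F)(F)F)[n:6]1`. The step drawn here, read from left to right, is a 1,3-dipolar cycloaddition of a nitrile sulfide to a nitrile.

Two bonds have to be made, C1-N6 and S8-C2, and no bond is drawn as broken. C1-N5 and N6-C2 join the same atoms on both sides of the arrow: each is drawn as a triple bond in its starting molecule and as a ring bond in the product. The nitrile sulfide offers a chain of three atoms. C1 is triple-bonded to N5, and S8 hangs on N5 as the end of the chain. N5 carries a formal plus charge and S8 a formal minus charge. Outside the chain, C1 bears a trifluoroacetyl group, a ketone carbonyl with a trifluoromethyl group on it. The nitrile offers two atoms, C2 and N6. N6 is the bare end of the molecule, and C2 bears the dimethylamide group through its carbonyl carbon. Neither C1 nor C2 carries a hydrogen. The ends pair up crosswise: the carbon end of the chain takes the nitrogen of the nitrile, and the sulfur end takes its carbon. No atom leaves. The product has a new five-membered ring with one sulfur, two nitrogens and two carbons, and the formal charges are gone. C1 now stands between N5 and N6 with its trifluoroacetyl group, and C2 stands between N6 and S8 with its dimethylamide group.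

The geometries come from B3LYP-D3(BJ)/def2-SVP; the barriers, electronic energies in the gas phase, count from the separated molecules. From B3LYP-D3(BJ)/def2-SVP to ωB97M-V/def2-TZVP this step's barrier goes from 3.2 kcal/mol to 5.9 kcal/mol: by +2.7 kcal/mol. That move has a median of +3.6 kcal/mol in its class (32 steps computed alike) and runs from +2.9 kcal/mol to +4.1 kcal/mol in eight of ten: this step lies under the lower end of that span. A next step of this class computed alike: its barrier at B3LYP-D3(BJ)/def2-SVP plus the class's median, give or take 0.7 kcal/mol, is what to expect at ωB97M-V/def2-TZVP: it held in eight of ten or more of these steps. This step's own sum, 6.8 kcal/mol, misses its barrier at ωB97M-V/def2-TZVP by 0.9 kcal/mol: more than the allowance; taken as it is, the barrier at B3LYP-D3(BJ)/def2-SVP misses that at ωB97M-V/def2-TZVP by 2.7 kcal/mol; this step is one of the 32 steps counted.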